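What the forecaster could see were the structures and the bonds that change; what it could not see was any number of the calculation. The reaction as drawn is `[O-:6][C:1](C(CCC(OC)=O)=C(C)C)=O.c1cc(ccc1F)[CH2:3][Br:2]>>[C:1](C(=C(C)C)CCC(OC)=O)([O:6][CH2:3]c1ccc(cc1)F)=O.[Br-:2]`. The carboxylate carbon C1 bears O6 with the formal negative charge, and C3 is the methylene carbon of the fluorobenzyl bromide, bonded to Br2 and to the fluorinated ring. O6-C3 forms and C3-Br2 breaks. In kind, the step is an SN2 attack on an alkyl halide by a carboxylate.

The forecaster reasoned that the carboxylate would be a strong nucleophile, because no surroundings would stabilise its charge. It also expected a real intrinsic barrier to remain, since the charge would be spread over two oxygens and, it mistakenly thought, conjugated with the alkene at C1, though that alkene is only cross-conjugated and cannot share the charge by resonance. The benzylic position should lower that barrier, because the ring would overlap with a developing p-type orbital at C3. The forecaster assumed that the contacts binding the anion would loosen at the transition state, and that this lost binding would add to the barrier. The forecaster judged that the entropy change on reaching the transition state would be small. The forecaster inferred a single value for the free energy barrier from these effects. The forecaster expected the step to be clearly exergonic, which should give a somewhat early transition state. It argued that the benzylic carbon would favour stretched bonds there. The forecaster concluded that C3-Br2 would be clearly stretched and that O6-C3 would remain long beside the same bond in the product ester, and it guessed a value for each.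

OrbMol v2 (a neural network potential) provided both energies and geometries. Barriers start from the complex of both partners, in gas-phase free energy (298 K, 1 atm, low modes treated after Grimme), unless noted. The computation gives an 11.3 kcal/mol barrier. The blind forecast of 13.0 kcal/mol for the barrier was 1.7 kcal/mol too high. One starting conformer lies behind the barrier.

GFN2-xTB supplied both the charges and the Wiberg bond orders. The transition state shows O6-C3 with a bond order of 0.28 at the saddle and C3-Br2 with a bond order of 0.50, beside C1-O6 with a bond order of 1.39. On the partners, the substrate has given up charge at the saddle point, and the fluorobenzyl bromide has taken up charge at the transition state.

The distances come next, with the carbon-oxygen contact. Computed geometries show O6-C3 measuring 1.44 Å at the end of the path and an O6-C3 distance of 2.09 Å at the transition state. The guess of 2.03 Å for O6-C3 proved 0.06 Å too short. On the bromide side, the optimised structures have C3-Br2 at 1.99 Å in the path's first minimum and a C3-Br2 distance of 2.44 Å in the transition structure. The forecast of 2.36 Å for C3-Br2 ended up 0.08 Å too short. The potential was fitted to ωB97M-V in def2-TZVPD.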